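How much does the barrier of this step depend on the level of theory?

Let us begin with the structures, since that is where any answer starts. The reaction is `[N-:4]=[N+:2]=[CH2:1].N[CH:3]=O>>N[C:3](=O)[CH2:1]/[N:2]=[N:4]\[H]`. On the left, C1 is a methylene end that carries two hydrogens and is double-bonded to N2, which bears the positive charge. N4 is the terminal nitrogen and bears the negative charge. In the partner, C3 holds an amino group, a doubly bonded oxygen and H3.

Now compare the two sides. C1-C3 forms and N4-H3 forms, while C3-H3 breaks. C1-N2 drops to a single bond. In the product, the amino group and the oxygen remain on C3, and the former H3 now stands on N4, at the far end of the chain.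

The calculation located the saddle point and the minima on both sides at B3LYP-D3(BJ)/def2-SVP, and every other level is a single point on those geometries. That gives us two questions. Which way does each other level shift the barrier, and by how much? And what barrier stands at each level?

We need a convention for the energies: unless something else is named, an energy here is an electronic energy at B3LYP-D3(BJ)/def2-SVP in the gas phase, and a barrier is counted from the separated molecules.

Begin with the level that keeps the basis set of the geometry's own level. Here, in electronic energy in the gas phase, the change from B3LYP-D3(BJ)/def2-SVP to B3LYP/def2-SVP//B3LYP-D3(BJ)/def2-SVP raises the barrier, counted from the separated molecules, by 3.7 kcal/mol.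

Two levels remain, and they share a basis set of their own. Taking them one functional after another, in electronic energy in the gas phase, the change from B3LYP-D3(BJ)/def2-SVP to M06-2X/def2-TZVP//B3LYP-D3(BJ)/def2-SVP raises the barrier, counted from the separated molecules, by 5.9 kcal/mol. For the last of them, in electronic energy in the gas phase, the change from B3LYP-D3(BJ)/def2-SVP to ωB97M-V/def2-TZVP//B3LYP-D3(BJ)/def2-SVP raises the barrier, counted from the separated molecules, by 3.5 kcal/mol.

Now for the barriers themselves, in the same order, starting from the geometry's own level. The calculation gives the step a barrier of 36.0 kcal/mol in electronic energy above the separated molecules at B3LYP-D3(BJ)/def2-SVP in the gas phase. Next comes a barrier of 39.7 kcal/mol in electronic energy above the separated molecules at B3LYP/def2-SVP//B3LYP-D3(BJ)/def2-SVP in the gas phase. Then comes a barrier of 41.8 kcal/mol in electronic energy above the separated molecules at M06-2X/def2-TZVP//B3LYP-D3(BJ)/def2-SVP in the gas phase. The last of the four is a barrier of 39.5 kcal/mol in electronic energy above the separated molecules at ωB97M-V/def2-TZVP//B3LYP-D3(BJ)/def2-SVP in the gas phase.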